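`C[C:9](C)=[C:8]=O.C[C:4]#[C:2]c1ccoc1>>C[C:9]1(C)[C:8](=O)[C:2](c2ccoc2)=[C:4]1C`

`C[C:9](C)=[C:8]=O.C[C:4]#[C:2]c1ccco1>>C[C:9]1(C)[C:8](=O)[C:2](c2ccco2)=[C:4]1C`

The pair shown is made of two reactions of a single class: from left to right as drawn, a [2+2] cycloaddition of a ketene with an alkyne to a cyclobutenone each time.

One change separates the two structures: the group on C2 is 3-furyl in the 3-furyl member and 2-furyl in the 2-furyl member. Left-hand side of each reaction: two molecules. One is the ketene, the same in both, with two methyl groups on C9 and with C8 as its carbonyl carbon. The other is an alkyne, its triple bond C2-C4 carrying a methyl group on C4 and the furyl group on C2. Right-hand side of each: one molecule, a cyclobutenone. Its ring has four atoms, all of them carbon. For both members, the new bonds on the right are C9-C4 and C8-C2, so two bonds form. C9-C8 is double on the left and single on the right; C2-C4 is triple on the left and double on the right. Now the group itself. It sits directly on C2, an atom whose bonds change, on both sides of both reactions. In the 2-furyl member, the ring carbon bonded to C2 is also bonded to the ring oxygen. In the 3-furyl member, one ring carbon stands between that carbon and the oxygen.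

Only the medium changes; the reaction energies stay electronic and at B3LYP-D3(BJ)/def2-SVP; right-hand side less left-hand side, taken between the separate, relaxed molecules of the two sides: that is either member's reaction energy; reaction energies are ranked with their signs, the more negative being the lower, and not ranked at 1.0 kcal/mol or less apart; the structures of reactants and products were optimised once, in the gas phase, and both media use them.

The 3-furyl member's reaction energy in the gas phase amounts to -47.8 kcal/mol, the 2-furyl member's to -49.5 kcal/mol; the 2-furyl member's reaction energy is the lower of the two, by 1.7 kcal/mol.

Taken in a conductor-like polarizable continuum model of acetonitrile, the reaction energy is -48.1 kcal/mol in the 3-furyl member's case and -49.2 kcal/mol in the 2-furyl member's: a difference of 1.1 kcal/mol, and the 2-furyl member lies lower.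

On paper, the 2-furyl member's reaction forwards and the 3-furyl member's backwards add up to an exchange, whose energy is the 2-furyl member's reaction energy less the 3-furyl member's.

Putting the conductor-like model of acetonitrile in place of the gas phase shifts the 3-furyl member's reaction energy by -0.3 kcal/mol and the 2-furyl member's by +0.3 kcal/mol; the difference between the two changes by 0.6 kcal/mol, from -1.7 kcal/mol to -1.1 kcal/mol.

From 55 reactions of this class 63 pairs were formed and counted: by size, reaction energies shift by 0.8 kcal/mol in the median and differences change by 0.6 kcal/mol; eight in ten differences change by no more than 1.8 kcal/mol; 57 pairs can be ranked in the gas phase, and in the conductor-like model of acetonitrile the ranking is unchanged in 54, reversed in none and lost, as too close, in 3; that count includes this pair.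

Looking ahead to the next pair of this class, no correction is applied: the difference in the gas phase is taken over in the conductor-like model of acetonitrile, and eight times out of ten that misses by 1.8 kcal/mol or less; in 54 of the 57 ranked pairs the lower member stays the same; the 0.6 kcal/mol of a difference compares with 0.8 kcal/mol for a reaction energy on its own: larger, though not double; whether the continuum model is right in itself, these counts do not say.

Held against that rule, this pair's difference changes by 0.6 kcal/mol, within the rule's 1.8 kcal/mol; in the gas phase as in the conductor-like model of acetonitrile, the lower reaction energy belongs to the 2-furyl member.

How often such an estimate holds was counted on some computed cases of the class; for further cases it may hold less often.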